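The reaction `COC[C:3](COC)=[O+:9][BH3-:7]>>COC[CH:3](COC)[O:9][BH2:7]` needs one new bond, H7-C3, and the loss of one old bond, B7-H7. The hydrogen H7 begins on boron and ends on carbon, and the two atoms between which it travels are both attached to O9. All the reacting atoms lie in one molecule: `[BH3-][O+]=C(COC)COC` stands on the left of the arrow and `BOC(COC)COC` on the right.

Take the left side. C3 carries two methoxymethyl arms and a double bond to O9, which gives it three neighbours. O9 has a second neighbour, B7, and is drawn with a formal positive charge. B7 carries H7 and two further hydrogens, and with O9 that makes four neighbours and a formal negative charge. The drawing is therefore a boron unit attached to the oxygen of a carbon-oxygen double bond. The two formal charges cancel, and the molecule as a whole is neutral on both sides of the arrow.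

Now the right side. C3 has four neighbours: the two arms, O9 and the former H7. C3-O9 drops to a single bond. B7 keeps O9 and its two further hydrogens, which makes three neighbours, and both formal charges are gone. B7-O9 is drawn single on both sides of the arrow. The methylene carbons and ether oxygens of the arms keep their drawn connections throughout and bear no labels.

Each number in a solvent rests on single points at the gas-phase geometries, in electronic energy at B3LYP-D3(BJ)/def2-SVP, and is set against the gas phase; the barrier is counted from the minimum at the reactant end of the path; up to 0.5 kcal/mol counts as about the same. For the passage of H7 from B7 to C3, the calculation finds a barrier of 15.4 kcal/mol in the gas phase. In acetonitrile the conductor-like model raises the barrier by 2.2 kcal/mol and SMD raises it by 2.7 kcal/mol. In toluene the conductor-like model raises the barrier by 1.3 kcal/mol and SMD raises it by 1.3 kcal/mol. In the conductor-like model the barrier comes out 0.9 kcal/mol higher in acetonitrile than in toluene. The charges are IAO charges. The named atoms are the carbon C3, the oxygen O9, the boron B7 and the hydrogen H7 as drawn in the reactant, and at them H7-C3 forms, B7-H7 breaks and C3-O9 drops to a single bond. The named atoms bear 0.12 e more charge, whatever its sign, at the transition state than at the reactant end of the path. Of every 100 steps computed alike whose named atoms bear over 0.10 e more charge, signs aside, at the transition state, acetonitrile in the conductor-like model lowers the barrier in 62, leaves it about the same in 21 and raises it in 17: this step is one of the 17 with the higher barrier; in SMD acetonitrile raises this step's barrier.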